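In `c1(OC)c(cc2c(c1)C(O/C2=C/c1ccc(N(CC)CC)c(OC[CH:2]=[CH2:3])[c:7]1)=O)OC>>c12/C(=C\c3[c:7]4[C@H:2]([CH2:3])COc4c(cc3)N(CC)CC)OC(c2cc(c(c1)OC)OC)=O`, C7 is the ring carbon that bears the unpaired electron. It stands between two substituted ring carbons: one carries the ether oxygen of the allyl group, and the other carries the side chain that links to the lactone ring. The diethylamino group sits on the ring carbon beyond the oxygen-bearing one. C2 is the internal alkene carbon, joined to the methylene on oxygen, and C3 is the terminal alkene carbon. The bond C2-C7 forms, C3-C2 turns into a single bond, and the product bears its unpaired electron on C3. As drawn, the step is a five-membered ring closure by an aryl radical on an allyl group.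

The forecaster reasoned that the radical at C7 would be highly reactive, with its electron in an in-plane orbital of strong s character. The forecaster argued that the new carbon-carbon sigma bond would be much stronger than the alkene pi bond lost. It expected an early transition state with C2-C7 long. The forecaster thought that the short chain through the ether oxygen would hold the alkene close to the radical centre. The forecaster judged that tilting the alkene toward the radical orbital would cost a little energy. The forecaster reasoned that this cost would come on top of the intrinsic barrier of the ring closure.

For the alkene bond the calculation sets three pictures side by side: C3-C2 measuring 1.32 Å at the path's reactant end, C3-C2 measuring 1.34 Å at the saddle point and C3-C2 measuring 1.48 Å in the path's last minimum. The forming bond is given by C2-C7 measuring 2.35 Å at the saddle point, set beside C2-C7 measuring 1.52 Å in the path's last minimum. The blind guess of 2.33 Å for C2-C7 in the transition structure is 0.02 Å shorter than the calculated value.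

What is the barrier? The origin of coordinates and energies is the neural network potential OrbMol v2. The measure is gas-phase electronic energy, from the starting minimum. For this closure the computation returns a barrier that comes to 2.7 kcal/mol. The blind forecast of 5.5 kcal/mol for the barrier lies 2.8 kcal/mol over the calculated value. The step as a whole carries a reaction energy of -34.9 kcal/mol between the minima at either end. The barrier belongs to one initial conformer. The potential was built to copy ωB97M-V with def2-TZVPD.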